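`COC(=O)[C:6]1=[CH:3][CH:7]=[CH:2][CH2:8][S:9]1>>COC(=O)[C:6](/[CH:3]=[CH:7]\[CH:2]=[CH2:8])=[S:9]`

`Fc1c(F)c(F)c([C:6]2=[CH:3][CH:7]=[CH:2][CH2:8][S:9]2)c(F)c1F>>Fc1c(F)c(F)c([C:6](/[CH:3]=[CH:7]\[CH:2]=[CH2:8])=[S:9])c(F)c1F`

The two reactions shown share their class: either one, taken from left to right as drawn, is a six-electron ring opening of a 2H-thiopyran, in which the bond from sulfur to the saturated ring carbon breaks, to an open-chain thiocarbonyl compound with a cis middle double bond.

One group is changed from one reaction to the other: C6 bears a methoxycarbonyl group in the methoxycarbonyl member and a pentafluorophenyl ring in the pentafluorophenyl member. The methoxycarbonyl member has that group attached through its carbonyl carbon, and the pentafluorophenyl member through a ring carbon whose two neighbours each bear fluorine. The left-hand side of each reaction is one neutral molecule with a six-membered ring of five carbons and one sulfur. The right-hand side of each is one neutral molecule in which those six atoms form an open chain, with S9 at one end and C8 at the other. Read from left to right, the two members have the same bond changes. S9-C8 breaks, and S9 and C8 have no bond on the right-hand side. S9-C6 rises to a double bond, C8-C2 rises to a double bond, and C7-C3 rises to a double bond. C3-C6 drops to a single bond, and C2-C7 drops to a single bond. On both sides the changed group sits directly on C6, an atom whose bonds change, and S9 and C3 are the neighbours of C6. C8 is further off: on the left-hand side S9 stands between it and C6, and on the right-hand side C3, C7 and C2 stand between them.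

What is compared throughout is the electronic reaction energy at B3LYP-D3(BJ)/def2-SVP; reaction energies are ranked with their signs, the more negative being the lower, and not ranked at 1.0 kcal/mol or less apart; reactants and products keep their gas-phase structures, and the solvent model is applied to these in a single-point calculation; both reaction energies are defined alike: the difference between the reactant and the product, each at its lowest located minimum, with the left-hand side subtracted. In the gas phase the reaction energy of the methoxycarbonyl member is 19.2 kcal/mol and that of the pentafluorophenyl member 15.8 kcal/mol; the pentafluorophenyl member's reaction energy is the lower of the two, by 3.4 kcal/mol. The reaction energies in a conductor-like polarizable continuum model of acetonitrile are 19.3 kcal/mol (the methoxycarbonyl member) and 14.9 kcal/mol (the pentafluorophenyl member): a difference of 4.4 kcal/mol, and the pentafluorophenyl member lies lower. On paper, the pentafluorophenyl member's reaction forwards and the methoxycarbonyl member's backwards add up to an exchange, whose energy is the pentafluorophenyl member's reaction energy less the methoxycarbonyl member's. On going from the gas phase to the conductor-like model of acetonitrile the reaction energy of the methoxycarbonyl member shifts by +0.1 kcal/mol, the one of the pentafluorophenyl member by -0.9 kcal/mol; the difference between the two changes by 1.0 kcal/mol, from -3.4 kcal/mol to -4.4 kcal/mol. From 205 reactions of this class 222 pairs were formed and counted: a reaction energy shifts by 1.5 kcal/mol in the median, a difference by 0.6 kcal/mol (sizes only); eight in ten differences change by 1.3 kcal/mol at most; ranking is possible in the gas phase for 181 pairs: in the conductor-like model of acetonitrile the ranking comes out the same in 173, opposite in none, too close to call in 8; this pair is part of that count. For one more pair from the class, the difference in the conductor-like model of acetonitrile can be put equal to the one in the gas phase, a rule that is off by 1.3 kcal/mol or less eight times out of ten; of the 181 ranked pairs the ranking survives in 173; the 0.6 kcal/mol of a difference compares with 1.5 kcal/mol for a reaction energy on its own: at least double; the counts compare one setting with the other and give no verdict on the continuum model. Carried over unchanged, this pair's difference would be off by 1.0 kcal/mol, within the 1.3 kcal/mol allowed; and the pentafluorophenyl member keeps the lower reaction energy from the gas phase to the conductor-like model of acetonitrile.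

How often such an estimate holds was counted on some computed cases of the class; for further cases it may hold less often.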